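Student: In `N[C:8]1=[CH:9]C[CH:3]=[N:7]N1>>N[C:8]12N[N:7]1[CH:3]1C[CH:9]12`, which bonds have to be made, which have to give up order, and how high is the barrier of this step?

Tutor: A carbon-carbon bond forms, a carbon-nitrogen bond forms, a carbon-carbon double bond becomes a single bond and a carbon-nitrogen double bond becomes a single bond: this step and the other members of its class, steps that start from one molecule, taken from a public data set and computed anew, share this pattern of bonds. The sorting looks at the changing bonds and at which of them share an atom, at nothing beyond in the molecule; the members hold up to 9 non-hydrogen atoms. The bonds to be made are C3-C9 and C8-N7. C8-C9 drops to a single bond, and C3-N7 drops to a single bond. The reactant is one six-membered ring, running from C8 through C9, a methylene carbon, C3 and N7 to a nitrogen bearing hydrogen that closes back on C8. C8 carries the amino group and a double bond to C9, which bears one hydrogen. C3 bears one hydrogen and a double bond to N7, which bears no hydrogen. C3-C9 spans the methylene carbon, and C8-N7 spans the ring nitrogen that bears hydrogen. In the product the new bonds close two three-membered rings, one of C3, C9 and the methylene carbon, the other of C8, N7 and that ring nitrogen. C8 now bears the amino group and three ring bonds, N7 bears three ring bonds, and C3 and C9 each bear one hydrogen and three ring bonds.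

Measured from the minimum at the reactant end of the path, the two barriers share one level, B3LYP-D3(BJ)/def2-SVP in the gas phase, which also gave geometries and harmonic frequencies; in this class one molecule passes through the saddle point. The zero-point energy is the vibrational energy left at absolute zero; the saddle point's share less the starting point's is added to the electronic barrier. With zero-point energy the barrier of this step reads 85.4 kcal/mol, in electronic energy 87.3 kcal/mol: they differ by the correction, -1.9 kcal/mol. Four in five of 77 counted steps of the class show a correction from -2.8 kcal/mol to -0.5 kcal/mol, median -1.9 kcal/mol; this step's correction lies inside that range. An estimate for a further step of the class: its electronic barrier with 1.9 kcal/mol taken off, give or take 1.4 kcal/mol; at least four counted steps in five bear that out. Checked on this step itself: 85.4 kcal/mol from the rule, 85.4 kcal/mol from the calculation, a distance of 0.0 kcal/mol, inside the margin. On the same geometries the more reliable ωB97M-V/def2-TZVP gives this step an electronic barrier of 79.8 kcal/mol.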